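`CO[c:1]1[cH:6][cH:4]o[cH:7]1.Fc1cc(F)cc([CH:8]=[O:3])c1`

How high does the barrier stand when the group on C8 is 3,5-difluorophenyl, and how high when it is difluoromethyl? I start with the drawing: `CO[c:1]1[cH:6][cH:4]o[cH:7]1.Fc1cc(F)cc([CH:8]=[O:3])c1>>CO[C:1]1=[CH:6][C@@H:4]2O[C@H:7]1[C@H:8](c1cc(F)cc(F)c1)[O:3]2`. The ring partner is `CO[c:1]1[cH:6][cH:4]o[cH:7]1`, with the methoxy group on C1. The aldehyde here is `[O:3]=[CH:8]c1cc(F)cc(F)c1`. In the other member it is `[O:3]=[CH:8]C(F)F`. Everything else stays as drawn. Two bonds form: C7-C8 and C4-O3. C8-O3 drops to a single bond. C7-C1 and C6-C4 drop to single bonds, and C1-C6 rises to a double bond. The group that varies stands directly on C8, an atom that gains a bond. What does the swap do to the barrier? What happens at each transition state? Where does each reaction end?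

I fix my yardstick now: unless something else is named, barriers are counted from the separated molecules and given in electronic energy, in the gas phase, at ωB97M-V/def2-TZVP//B3LYP-D3(BJ)/def2-SVP. From the difluoromethyl member to the 3,5-difluorophenyl member the barrier in electronic energy above the separated molecules at ωB97M-V/def2-TZVP//B3LYP-D3(BJ)/def2-SVP in the gas phase goes up by 4.9 kcal/mol, from 11.3 kcal/mol to 16.2 kcal/mol.

Now I go to the transition states. Bond orders are Wiberg bond orders in the IAO basis and charges are IAO charges, at B3LYP-D3(BJ)/def2-SVP. The group stands on C8. The bond I take up next is C7-C8, with C4-O3 as its partner. How do these two stand in the 3,5-difluorophenyl member? C7-C8 is further along than C4-O3 at the transition state of the 3,5-difluorophenyl member. And with difluoromethyl on C8? At the transition state of the difluoromethyl member, C4-O3 is less advanced than C7-C8. How evenly do the two bonds change? The synchronicity at the transition state of the 3,5-difluorophenyl member, 0.77, is larger than that at the transition state of the difluoromethyl member, 0.67.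

I move to C8 itself, the carbon that carries the group. The calculation shows C8 with a charge of 0.12 e at the transition state of the 3,5-difluorophenyl member, and next to it C8 with a charge of 0.10 e at the transition state of the difluoromethyl member. I check the other reacting atoms and the mean progress of the bonds. The two members are about the same in the mean share of their change in bond order that the two forming bonds have made, the charge on C7, the charge on C4 and the charge on O3, all at the transition state. Where on the path does each saddle point stand? The transition state is central in both members.

Then the end of the step. Where does each member finish? The reaction energy in electronic energy between the separate, relaxed molecules of the two sides at ωB97M-V/def2-TZVP//B3LYP-D3(BJ)/def2-SVP in the gas phase for the difluoromethyl member, -9.5 kcal/mol, is lower than that for the 3,5-difluorophenyl member, -4.6 kcal/mol.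

I close with the method behind the geometries, for the reader to set beside the barriers above. The barrier in electronic energy above the separated molecules at B3LYP-D3(BJ)/def2-SVP in the gas phase for the difluoromethyl member, 8.0 kcal/mol, is lower than that for the 3,5-difluorophenyl member, 15.5 kcal/mol.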